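`[CoH:5]<-1(<-[C-:2]#[O+])(<-[CH:4]([C@]2(CC3[C@H](C=C[C@@H](O)C=3C[C@H]2C(C)=C)O)C)=[CH2:1]1)(<-[C-]#[O+])<-[C-]#[O+]`

Carbonyl groups, a hydrogen H5 and an alkene held side-on through C4 and C1 sit next to the cobalt atom Co5. The step reads: `[CoH:5]<-1(<-[C-:2]#[O+])(<-[CH:4]([C@]2(CC3[C@H](C=C[C@@H](O)C=3C[C@H]2C(C)=C)O)C)=[CH2:1]1)(<-[C-]#[O+])<-[C-]#[O+]>>[Co:5](<-[C-]#[O+])(<-[C-]#[O+])(<-[C-:2]#[O+])[C@H:4]([C@@]1([C@H](C(C)=C)CC2[C@@H](C=C[C@@H](C=2C1)O)O)C)[CH3:1]`

The ligands on Co5 at the start include three carbon monoxide ligands. One of them is attached through the labelled atom C2. The alkene is a vinyl group, with C1 at its end and C4 attached to a ring carbon that also bears a methyl group. That carbon belongs to a pair of fused carbon rings, which carry an isopropenyl group and hydroxyl groups. The step is a hydride shift from cobalt to the end carbon of a bound alkene. C1-H5 forms while Co5-H5 and Co5-C1 turn into an agostic contact. In the drawing of the end, C4 is attached to Co5, C1 is a methyl group that holds the former H5, and the carbonyl groups remain on the metal. The fused rings and their substituents appear unchanged in both drawings.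

The drawing leaves several matters open. Which spin state do the atoms take? How does the alkene lie against the Co5-H5 bond? Where does C2 stand relative to H5? Does the metal let go of H5 and C1 at the end of the step?

Both energies and geometries come from a neural network potential, OrbMol v2; OrbMol v2 imitates ωB97M-V/def2-TZVPD, and a small network taught at this level on similar steps corrected both geometries and energies. The complex was taken as a singlet at all three points. One arrangement of the ligands was computed. No other reactive group of the molecule was examined. At the start the alkene lies across the line from Co5 to H5, and at the saddle point it is still partly turned. At the start C2 stands opposite H5 on Co5, and at the end it stands beside H5.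

How far does the hydrogen travel between the metal and C1? Co5-H5 goes from 1.47 Å in the reactant form to 1.50 Å at the saddle and to 1.74 Å in the product form. C1-H5 moves from 1.64 Å at the transition state to 1.16 Å in the product form. Co5-C1 goes from 2.09 Å through 2.11 Å at the transition state to 2.21 Å. At the end H5 and C1 are held by Co5 in an agostic contact that is not drawn.

What happens to the bond between the alkene carbons? In the reactant form C4-C1 is 1.39 Å, at the transition state 1.40 Å, in the product form 1.50 Å. How do the other contacts of the metal respond? Co5-C4 runs from 2.10 Å in the transition state to 1.98 Å in the product form, and Co5-C2 passes from 1.83 Å through 1.78 Å at the saddle to 1.80 Å. Which angles describe the saddle point? At the transition state the angle C4-Co5-H5 comes to 86°, and at the saddle point the angle Co5-H5-C1 comes to 85°.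

What energy separates the forms? Values are gas-phase electronic energy, measured from the starting form. The step requires a climb of 7.2 kcal/mol to the saddle point. One initial conformer lies behind the barrier. The end minus the start is 0.5 kcal/mol, too little to call one the lower. Zero-point energy is missing from the electronic energies, while a hydrogen moves in this step. The calculation did not choose which carbon ends on cobalt; the drawing set it.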